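The question is how high the barrier of the step `C/[C:4](=[CH:7]/[CH:5]=[N:6]/C1CC1)[O:9][SiH:3](C)C>>C[C:4](/[CH:7]=[CH:5]\[N:6](C1CC1)[SiH:3](C)C)=[O:9]` stands and what its transition state looks like.

The forecaster thought that the silyl group on O9 would walk to N6 across the conjugated chain. The structures show that chain plainly. In the reactant `C/[C:4](=[CH:7]/[CH:5]=[N:6]/C1CC1)[O:9][SiH:3](C)C`, O9 is bonded to C4, C4 is double-bonded to C7, C7 is singly bonded to C5, and C5 is double-bonded to N6. Silicon carries one hydrogen and two methyl groups, C4 carries a methyl group, and N6 carries a cyclopropyl group. In the product `C[C:4](=[O:9])/[CH:7]=[CH:5]\[N:6](C1CC1)[SiH:3](C)C`, silicon stands on N6 and O9 is a carbonyl oxygen. So N6-Si3 forms and O9-Si3 breaks. Along the chain, C4-O9 rises to a double bond and C5-C7 rises to a double bond, while N6-C5 drops to a single bond and C7-C4 drops to a single bond. The cyclopropyl ring and the methyl groups take part in none of these changes.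

The step drawn here, read from left to right, is a 1,5-shift of a silyl group from oxygen to nitrogen.

The forecaster pictured silicon bridging the two heteroatoms in a cyclic transition state. Silicon would expand its coordination there, with oxygen and nitrogen mistakenly expected in the two apical sites, though so short a chain can span only adjacent sites. The forecaster reasoned that the electrons of the chain would reorganize in the same event. The forecaster assumed that the chain would already place O9 and N6 on the same side, and it reasoned that the cyclic arrangement would need this. The forecaster judged the methyl group on C4 and the cyclopropyl group on N6 to be spectators, and it thought that the groups on silicon would leave that atom accessible. The forecaster argued that a silicon-oxygen bond would be stronger than a silicon-nitrogen bond. It reasoned that the transition state should be central, with both partial bonds still long. Both changing bonds should stand stretched beyond their normal lengths at that point, and neither should be broken there. The forecaster inferred the height of the barrier from the cyclic, hypervalent character of the migration, and it guessed a figure for that height.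

Now to the path itself, beginning with its geometry. The calculation locates a saddle point with a single imaginary frequency of 107i cm-1. On the nitrogen side the optimised structure has an N6-Si3 distance of 2.05 Å at the transition state, and the forecast of 2.05 Å for N6-Si3 was exactly right, which counts as a hit. Toward the other end of the path stands an N6-Si3 distance of 1.84 Å at the product end of the path. On the oxygen side the path starts at an O9-Si3 distance of 1.72 Å at the reactant end of the path, and the saddle point has an O9-Si3 distance of 1.87 Å at the transition state. The forecast of 1.90 Å for O9-Si3 was 0.03 Å too long, which counts as a hit.

The electronic structure comes next. Charges are IAO charges and bond orders are Wiberg bond orders in the IAO basis, at B3LYP-D3(BJ)/def2-SVP. The three atoms of the shift begin with Si3 with a charge of 1.13 e at the reactant end of the path, O9 with a charge of -0.54 e and N6 with a charge of -0.28 e. At the saddle point the same atoms carry Si3 with a charge of 1.08 e at the transition state, O9 with a charge of -0.50 e and N6 with a charge of -0.28 e. The two bonds to silicon show an N6-Si3 bond order of 0.49 and an O9-Si3 bond order of 0.49. Along the chain stand a C5-C7 bond order of 1.29 and a C4-O9 bond order of 1.31. The other two chain bonds show an N6-C5 bond order of 1.58 and a C7-C4 bond order of 1.44. Set against the two ends of the path, N6-Si3 has covered 58% of the way to its product bond order, and O9-Si3 has covered 35% of the way to its product bond order. On average the two forming and breaking bonds stand at 47% of their change in bond order. On the position of the saddle point along the path, the blind forecast that the transition state would be central holds: the transition state is central.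

What remains is the energy of the step. The level is ωB97M-V/def2-TZVP//B3LYP-D3(BJ)/def2-SVP in the gas phase and the energies are given in electronic energy, unless something else is named; a barrier is counted from the minimum at the reactant end of the path. The step as drawn has a reaction energy in electronic energy between the minima at the two ends of the path at ωB97M-V/def2-TZVP//B3LYP-D3(BJ)/def2-SVP in the gas phase that comes to -2.9 kcal/mol. Two continuum media give a first view of the climb. Going from the gas phase to the SMD (solvation model based on density) continuum model of acetonitrile at B3LYP-D3(BJ)/def2-SVP, in electronic energy, lowers the barrier, counted from the reactant at its lowest located minimum, by 1.5 kcal/mol. Going from the gas phase to the SMD (solvation model based on density) continuum model of toluene at B3LYP-D3(BJ)/def2-SVP, in electronic energy, moves the barrier, counted from the reactant at its lowest located minimum, by 0.7 kcal/mol, which counts as about the same. For the height itself, on the geometries optimised at B3LYP-D3(BJ)/def2-SVP, the saddle point's and those of the minima on both sides, the barrier in electronic energy above the minimum at the reactant end of the path in the gas phase comes to 2.6 kcal/mol at B3LYP-D3(BJ)/def2-SVP, 3.3 kcal/mol at B3LYP/6-31G(d), 2.4 kcal/mol at B3LYP-D3(BJ)/6-31G(d), 1.8 kcal/mol at M06-2X/6-31G(d) and 1.9 kcal/mol at ωB97M-V/def2-TZVP. The blind forecast of 27.0 kcal/mol for the barrier in electronic energy above the minimum at the reactant end of the path at ωB97M-V/def2-TZVP//B3LYP-D3(BJ)/def2-SVP in the gas phase was 25.1 kcal/mol too high.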